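Exam question: for the step `C[Si](C)(C)[C@@H:7]1[CH:9]=[N:8][CH2:4]1>>C[Si](C)(C)/[CH:7]=[CH:9]\[N:8]=[CH2:4]`, how high is the barrier, and how far does that number differ from one level of theory to the next?

The trimethylsilyl group sits on C7, a ring carbon bonded to C9 and to C4. The reactant's ring has four atoms: C7, C9, N8 and C4. C9 is the neighbour of C7 and carries a double bond to N8, while C4 is a methylene carbon between N8 and C7. In the drawn product the ring is gone, and an open chain runs from the silyl-bearing C7 through C9 and N8 to the methylene end C4. Reading across the arrow, C7-C4 breaks, C7-C9 rises to a double bond, N8-C4 rises to a double bond, and C9-N8 drops to a single bond. The step drawn here, read from left to right, is a four-electron ring opening of a 1-azetine.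

Two questions are open. How high does the saddle point of this step lie, and what energy separates the two sides? The level is B3LYP-D3(BJ)/def2-SVP in the gas phase and the energies are given in electronic energy, unless something else is named; a barrier is counted from the reactant at its lowest located minimum. The saddle point and the minima on both sides were optimised at this level, and every other level named below is a single point on those geometries.

The calculation arrives at a 30.4 kcal/mol barrier in electronic energy above the reactant at its lowest located minimum at B3LYP-D3(BJ)/def2-SVP in the gas phase. For the two sides of the step it has a reaction energy in electronic energy between the separate, relaxed molecules of the two sides at B3LYP-D3(BJ)/def2-SVP in the gas phase that comes to -10.6 kcal/mol.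

What happens when only the basis set is exchanged? The answer is a 29.3 kcal/mol barrier in electronic energy above the reactant at its lowest located minimum at B3LYP-D3(BJ)/def2-TZVP//B3LYP-D3(BJ)/def2-SVP in the gas phase. Beside it stands a reaction energy in electronic energy between the separate, relaxed molecules of the two sides at B3LYP-D3(BJ)/def2-TZVP//B3LYP-D3(BJ)/def2-SVP in the gas phase that comes to -10.9 kcal/mol. Set against B3LYP-D3(BJ)/def2-SVP, B3LYP-D3(BJ)/def2-TZVP//B3LYP-D3(BJ)/def2-SVP lowers the barrier, counted from the reactant at its lowest located minimum, by 1.2 kcal/mol, both in electronic energy in the gas phase.

What do those geometries give when both the functional's name and the basis set are different? The single points yield a 33.5 kcal/mol barrier in electronic energy above the reactant at its lowest located minimum at M06-2X/6-311+G(d,p)//B3LYP-D3(BJ)/def2-SVP in the gas phase. The two sides are then separated by a reaction energy in electronic energy between the separate, relaxed molecules of the two sides at M06-2X/6-311+G(d,p)//B3LYP-D3(BJ)/def2-SVP in the gas phase that comes to -5.8 kcal/mol. Set against B3LYP-D3(BJ)/def2-SVP, M06-2X/6-311+G(d,p)//B3LYP-D3(BJ)/def2-SVP raises the barrier, counted from the reactant at its lowest located minimum, by 3.0 kcal/mol, both in electronic energy in the gas phase.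

Two levels remain, and their names differ from each other in the basis set alone. What does the one with the original basis set give? Its single points come to a 36.1 kcal/mol barrier in electronic energy above the reactant at its lowest located minimum at ωB97X-D/def2-SVP//B3LYP-D3(BJ)/def2-SVP in the gas phase. For the two sides there is a reaction energy in electronic energy between the separate, relaxed molecules of the two sides at ωB97X-D/def2-SVP//B3LYP-D3(BJ)/def2-SVP in the gas phase that comes to -4.2 kcal/mol. Set against B3LYP-D3(BJ)/def2-SVP, ωB97X-D/def2-SVP//B3LYP-D3(BJ)/def2-SVP raises the barrier, counted from the reactant at its lowest located minimum, by 5.7 kcal/mol, both in electronic energy in the gas phase.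

The last level completes the list with a 35.0 kcal/mol barrier in electronic energy above the reactant at its lowest located minimum at ωB97X-D/def2-TZVP//B3LYP-D3(BJ)/def2-SVP in the gas phase. Alongside comes a reaction energy in electronic energy between the separate, relaxed molecules of the two sides at ωB97X-D/def2-TZVP//B3LYP-D3(BJ)/def2-SVP in the gas phase that comes to -4.4 kcal/mol. Set against B3LYP-D3(BJ)/def2-SVP, ωB97X-D/def2-TZVP//B3LYP-D3(BJ)/def2-SVP raises the barrier, counted from the reactant at its lowest located minimum, by 4.5 kcal/mol, both in electronic energy in the gas phase.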